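The task is to follow this step from the reactant end of its path to the product end, and to say where the transition state lies and in what order the bonds change: `c1c(C2OCCO2)[c:6]([O:10][CH2:3][CH:2]=[CH2:9])[cH:5][cH:4][cH:7]1>>C1=C(C2OCCO2)[C:6](=[O:10])[C@H:5]([CH2:9][CH:2]=[CH2:3])[CH:4]=[CH:7]1`.

At the reactant end stands a benzene ring with all its bonds in place. C6 carries O10, and O10 carries the allyl chain C3, C2, C9, whose double bond joins C2 to the terminal methylene C9. One ring neighbour of C6 bears a five-membered ring with two oxygens; the other neighbour, C5, bears a hydrogen.

The step drawn here, read from left to right, is a Claisen-type [3,3]-sigmatropic rearrangement of an allyl vinyl or allyl aryl ether, sulfide or amine.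

As drawn, C5-C9 forms and O10-C3 breaks. C6-O10 rises to a double bond, C3-C2 rises to a double bond and C2-C9 drops to a single bond. In the carbon ring, C5-C6 and C5-C4 drop to single bonds and C4-C7 gains double-bond character. C5 keeps its hydrogen and now carries the chain through C9, and C6 becomes a carbonyl carbon.

Unless something else is named, an energy here is an electronic energy at B3LYP-D3(BJ)/def2-SVP in the gas phase and a barrier is counted from the minimum at the reactant end of the path. Also, by bond order is meant the Wiberg bond order in the IAO basis.

The atoms to watch are C5 and C9 on one side and O10 and C3 on the other. In the calculation, 4% into the stretch of the path in which the bonds change, the electronic energy at B3LYP-D3(BJ)/def2-SVP in the gas phase stands at 14.2 kcal/mol above the minimum at the reactant end of the path; C5-C9 is 2.71 Å long (bond order 0.03), O10-C3 is 1.56 Å long (0.83).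

Where does the transition state lie? The transition state comes at 56% of the stretch of the path in which the bonds change. At that saddle point the six atoms C5, C6, O10, C3, C2 and C9 lie roughly as in the boat form of cyclohexane. The climb to it comes to a barrier of 34.8 kcal/mol above the minimum at the reactant end of the path, in electronic energy at B3LYP-D3(BJ)/def2-SVP in the gas phase. Beside it stands a barrier of 42.2 kcal/mol above the minimum at the reactant end of the path, in electronic energy at ωB97M-V/def2-TZVP//B3LYP-D3(BJ)/def2-SVP in the gas phase.

Is this transition state early or late? Early or late is judged here by the bond orders: on average the two forming and breaking bonds have come 57% of their way at the transition state (early under 40%, late over 60%), which makes it central; the place on the way, in per cent of the stretch, is a second measure.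

Do C5-C9 and O10-C3 change together or one after the other? Along the path C5-C9 lags behind O10-C3. On the scale of the path, O10-C3 reaches half of its change at 35% of the stretch of the path in which the bonds change, and C5-C9 reaches half of its change at 66% of that stretch.

Now to C5, C9, O10 and C3 on the product side of the saddle point. 73% into the stretch of the path in which the bonds change, the electronic energy at B3LYP-D3(BJ)/def2-SVP in the gas phase stands at 32.6 kcal/mol above the minimum at the reactant end of the path; C5-C9 is 2.05 Å long (bond order 0.57), O10-C3 is 2.41 Å long (0.10).

The path goes on beyond the point at 73% of that stretch: the energy there is still 21.6 kcal/mol above the minimum at the product end of the path. The calculation gives a reaction energy of 11.0 kcal/mol between the minima at the two ends of the path, in electronic energy at B3LYP-D3(BJ)/def2-SVP in the gas phase.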